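Take `Br[C:7]#[N+:9][O-:5]` and `C/[CH:3]=[CH:8]/c1cc(F)cc(F)c1`: which way round do these two molecules join, and by how much do the two ways differ in barrier?

Begin with the small molecule. You see a chain of bromine, C7, N9 and O5. C7 carries the bromine and is tied to N9 by a triple bond, and O5 is bonded to N9. The two ends that can take on new bonds are C7 and O5.

Now the partner. Its double bond joins C3 and C8. C3 carries a methyl group and C8 carries a difluorophenyl ring. Each of these carbons can bond to one end of the chain. Two ends meet two ends, so you have exactly two ways to close a ring. What tells them apart? Only which carbon goes to which end.

Here is path 1: `Br[C:7]#[N+:9][O-:5].C/[CH:3]=[CH:8]/c1cc(F)cc(F)c1>>C[C@@H:3]1[C:7](Br)=[N:9][O:5][C@H:8]1c1cc(F)cc(F)c1`. Two bonds form, C7-C3 and O5-C8, and in the product `C[C@@H:3]1[C:7](Br)=[N:9][O:5][C@H:8]1c1cc(F)cc(F)c1` O5 is bonded to the carbon that carries the difluorophenyl ring. Here is path 2: `Br[C:7]#[N+:9][O-:5].C/[CH:3]=[CH:8]/c1cc(F)cc(F)c1>>C[C@@H:3]1[O:5][N:9]=[C:7](Br)[C@H:8]1c1cc(F)cc(F)c1`. Two bonds form again, C7-C8 and O5-C3, and in `C[C@@H:3]1[O:5][N:9]=[C:7](Br)[C@H:8]1c1cc(F)cc(F)c1` O5 is bonded to the carbon that carries the methyl group. On both paths C3-C8 drops to a single bond, and the triple bond between C7 and N9 is drawn as a double bond in the product. At each transition state the reacting atoms form a ring of five atoms.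

The fork is plain, and so are the questions. How far have the new bonds come at each transition state? How high is each barrier? And what, if anything, separates the two transition states?

Take the bonds. The bond orders are of Wiberg's kind, in the IAO basis, at B3LYP-D3(BJ)/def2-SVP. Follow path 1 to its transition state: C7-C3 has made 27% of its change in bond order at the transition state of path 1, and O5-C8 has made 17% of its change in bond order. The two forming bonds have made 22% of their change in bond order on average. Now do the same for path 2: C7-C8 has made 26% of its change in bond order at the transition state of path 2, and O5-C3 has made 22% of its change in bond order. The two forming bonds have made 24% of their change in bond order on average.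

How high are these transition states? Both paths start from the same two molecules. For the energies, note that unless something else is named, barriers are counted from the separated molecules and given in electronic energy, in the gas phase, at ωB97M-V/def2-TZVP//B3LYP-D3(BJ)/def2-SVP. In the calculation, going from path 2 to path 1 raises the barrier in electronic energy above the separated molecules at ωB97M-V/def2-TZVP//B3LYP-D3(BJ)/def2-SVP in the gas phase by 1.2 kcal/mol, from 8.9 kcal/mol to 10.1 kcal/mol. As for the verdict, path 2 is favoured over path 1, of the paths computed.

What sets the two transition states apart? Start with their place along the path: the transition state is early in both paths. Next, how much bond change has each collected? Computed, the mean share of their change in bond order that the two forming bonds have made at the transition state of path 2, 24%, and that at the transition state of path 1, 22%, are about the same. And how evenly do the two forming bonds move? In the calculation, the synchronicity at the transition state of path 2, 0.92, is larger than that at the transition state of path 1, 0.76.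

What about the two rings at the end of each path? Computed, the reaction energy in electronic energy between the separate, relaxed molecules of the two sides at ωB97M-V/def2-TZVP//B3LYP-D3(BJ)/def2-SVP in the gas phase on path 2, -57.1 kcal/mol, and that on path 1, -56.2 kcal/mol, are about the same. Last, a second look at the barriers: the barrier in electronic energy above the separated molecules at B3LYP-D3(BJ)/def2-SVP in the gas phase on path 2, 4.4 kcal/mol, and that on path 1, 4.7 kcal/mol, are about the same.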